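The forecaster could see the structures, the bonds that change, the level, the medium and what was asked. It could see no number of the calculation. So, the step as drawn: `c1c(C)[nH]c(C(O[C@@H]2[C@H](C(C)(C)O[C@H:3]([C@@H:8]2[O:7][C:4](C)=[O:2])Oc2c(C)c3c(cc2)c(c(c(o3)=O)C(=O)N)O)OC)=O)c1>>C1(C)(C)O[C:3](Oc2c(C)c3oc(c(C(N)=O)c(O)c3cc2)=O)=[CH:8][C@@H]([C@H]1OC)OC(=O)c1ccc(C)[nH]1.[O:7]=[C:4]([OH:2])C`. The reaction is a loss of acetic acid from an acetate.

Reading the left side for myself: O7 joins C8 to the acetyl carbon C4, and O2 is the carbonyl oxygen on C4. C3 is the next ring carbon along from C8, and it carries H3, the ring oxygen and the aryloxy group. On the right, C8 and C3 share a double bond, and acetic acid has left the ring with the former H3 on O2. Bond by bond: O2-H3 forms, C8-O7 breaks, C3-H3 breaks. C8-C3 becomes a double bond, O7-C4 becomes double, and C4-O2 becomes single.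

Now the forecaster's reasoning, kept apart from the numbers. The forecaster reasoned that the ring oxygen and the aryloxy group on C3 would make H3 somewhat more acidic. It thought that this acidity would give some help to the barrier. The forecaster argued that the electron-withdrawing neighbours of C8 would disfavour positive charge there. It reasoned that this would reduce any ionic help to the barrier. The forecaster assumed that the gas phase would offer no charge stabilization. It expected the inductive penalty to outweigh the help from the acidic hydrogen, so that the barrier should come out above that of a simple secondary acetate. The forecaster expected C8-O7 to be stretched at the saddle point, slightly less than in a strongly ionic case. It reasoned that proton transfer should have progressed there, since H3 would be relatively acidic and C8 would resist cation formation.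

Time for the calculation. The scale is gas-phase electronic energy, from the minimum on the reactant side. The source of the structures and energies is a neural network potential named OrbMol v2. The potential was fitted to ωB97M-V/def2-TZVPD. A small network trained on like steps at the potential's target DFT level corrected each electronic energy.

Height comes first: this step has an activation barrier of 60.6 kcal/mol. The blind guess of 50.0 kcal/mol for the barrier came out 10.6 kcal/mol too low. Next comes an energy change of 0.8 kcal/mol between the path's two minima, the products lying together as one complex. A single initial conformer stands behind the barrier.

On to the bonds. GFN2-xTB yielded the bond orders, of Wiberg's kind. Among the bonds that form or break, the saddle point has O2-H3 with a bond order of 0.37 in the transition structure, C8-O7 with a bond order of 0.35 and C3-H3 with a bond order of 0.42. Around C4 and between C8 and C3, the same structure has C4-O2 with a bond order of 1.41, O7-C4 with a bond order of 1.47 and C8-C3 with a bond order of 1.30.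

Lengths now, one bond at a time, beginning with the carbon-oxygen bond that breaks. The reactant has C8-O7 measuring 1.44 Å at the start of the path, and the saddle point has C8-O7 at 1.94 Å in the transition state. The guess of 2.10 Å for C8-O7 was 0.16 Å too long.

The bond that gives up H3 is next. The reactant has C3-H3 of length 1.09 Å at the path's start, and the saddle point has C3-H3 measuring 1.32 Å at the saddle point.

Last comes the new bond to H3. The product has O2-H3 measuring 0.98 Å at the end of the path, and the saddle point has O2-H3 at 1.31 Å at the saddle point. The guess of 1.27 Å for O2-H3 lay 0.04 Å too short. Electronic energies contain no zero-point energy, and a hydrogen moves in this step. A hydrogen bond that is not drawn joins H3 to a bridging oxygen at the saddle point.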